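Which groups sit on the reacting atoms of `COC(=O)c1ccc([C:8]([O:5][CH2:4][CH:1]=[CH2:7])=[CH2:2])cc1>>COC(=O)c1ccc([C:8](=[O:5])[CH2:2][CH2:7][CH:1]=[CH2:4])cc1`? On the left, C8 carries the aryl ring with its para ester group, the oxygen O5 and the terminal methylene C2. O5 is bonded to the methylene C4, C4 to C1, and C1 is double-bonded to the methylene C7. On the right, O5 stands on C8 as a ketone oxygen.

Which bonds have to change? C2-C7 forms and O5-C4 breaks. C8-O5 rises to a double bond, and so does C4-C1, while C2-C8 and C1-C7 each drop to a single bond. The six reacting atoms form a boat-shaped ring at the transition state. As drawn, from left to right, this step is a Claisen-type [3,3]-sigmatropic rearrangement of an allyl vinyl or allyl aryl ether, sulfide or amine.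

What could be said before any number? The forecaster reasoned that a strong carbon-oxygen double bond would replace a weaker carbon-oxygen single bond. It reasoned that the aryl ring should gain conjugation beside the ketone carbonyl. The forecaster expected the step to run further downhill than for the unsubstituted parent ether. The forecaster expected the aryl group at C8 to ease the barrier by stabilizing the partial charge at C8 and O5. It thought the boat arrangement should add a penalty from eclipsing and poorer alignment between C2 and C7.

So how high is the barrier, and counted from what? Barriers are counted from the reactant at its lowest located minimum; unless something else is named they are given in electronic energy, in the gas phase, at ωB97M-V/def2-TZVP//B3LYP-D3(BJ)/def2-SVP. The calculation arrives at a barrier in electronic energy above the reactant at its lowest located minimum at ωB97M-V/def2-TZVP//B3LYP-D3(BJ)/def2-SVP in the gas phase that comes to 33.9 kcal/mol. The blind forecast of 32.0 kcal/mol for the barrier in electronic energy above the reactant at its lowest located minimum at ωB97M-V/def2-TZVP//B3LYP-D3(BJ)/def2-SVP in the gas phase lies 1.9 kcal/mol under the calculated value and counts as a hit.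

Does the starting point of the count matter? Beside that figure stands a barrier in electronic energy above the minimum at the reactant end of the path at ωB97M-V/def2-TZVP//B3LYP-D3(BJ)/def2-SVP in the gas phase that comes to 33.2 kcal/mol.

How far does the figure depend on the level of theory? The barrier in electronic energy above the reactant at its lowest located minimum in the gas phase, always with the saddle point and the minima on both sides as optimised at B3LYP-D3(BJ)/def2-SVP, comes to 28.0 kcal/mol at B3LYP-D3(BJ)/def2-SVP, 26.4 kcal/mol at B3LYP-D3(BJ)/6-31G(d), 31.0 kcal/mol at PBE0-D3(BJ)/def2-SVP, 32.9 kcal/mol at ωB97X-D/6-311+G(d,p) and 33.9 kcal/mol at ωB97M-V/def2-TZVP. Each change can be taken on its own. In electronic energy in the gas phase, the change from B3LYP-D3(BJ)/def2-SVP to B3LYP-D3(BJ)/6-31G(d)//B3LYP-D3(BJ)/def2-SVP lowers the barrier, counted from the reactant at its lowest located minimum, by 1.6 kcal/mol. Next, in electronic energy in the gas phase, the change from B3LYP-D3(BJ)/def2-SVP to PBE0-D3(BJ)/def2-SVP//B3LYP-D3(BJ)/def2-SVP raises the barrier, counted from the reactant at its lowest located minimum, by 3.0 kcal/mol. Then, in electronic energy in the gas phase, the change from B3LYP-D3(BJ)/def2-SVP to ωB97X-D/6-311+G(d,p)//B3LYP-D3(BJ)/def2-SVP raises the barrier, counted from the reactant at its lowest located minimum, by 4.9 kcal/mol.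

What of a surrounding medium? Going from the gas phase to a conductor-like polarizable continuum model of acetonitrile at B3LYP-D3(BJ)/def2-SVP, in electronic energy, lowers the barrier, counted from the reactant at its lowest located minimum, by 1.4 kcal/mol. Next, going from the gas phase to the SMD (solvation model based on density) continuum model of acetonitrile at B3LYP-D3(BJ)/def2-SVP, in electronic energy, lowers the barrier, counted from the reactant at its lowest located minimum, by 1.4 kcal/mol. The second solvent remains to be asked about. Going from the gas phase to a conductor-like polarizable continuum model of toluene at B3LYP-D3(BJ)/def2-SVP, in electronic energy, moves the barrier, counted from the reactant at its lowest located minimum, by 0.8 kcal/mol, which counts as about the same. Then, going from the gas phase to the SMD (solvation model based on density) continuum model of toluene at B3LYP-D3(BJ)/def2-SVP, in electronic energy, moves the barrier, counted from the reactant at its lowest located minimum, by 0.8 kcal/mol, which counts as about the same.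

Where does the step lead? The step comes with a reaction energy in electronic energy between the minima at the two ends of the path at ωB97M-V/def2-TZVP//B3LYP-D3(BJ)/def2-SVP in the gas phase that comes to -19.7 kcal/mol. The optimisation yields a reaction energy in electronic energy between the minima at the two ends of the path at B3LYP-D3(BJ)/def2-SVP in the gas phase that comes to -19.4 kcal/mol. The calculation adds a reaction energy in electronic energy between the separate, relaxed molecules of the two sides at ωB97M-V/def2-TZVP//B3LYP-D3(BJ)/def2-SVP in the gas phase that comes to -19.7 kcal/mol. The blind forecast of -23.0 kcal/mol for the reaction energy in electronic energy between the separate, relaxed molecules of the two sides at ωB97M-V/def2-TZVP//B3LYP-D3(BJ)/def2-SVP in the gas phase lies 3.3 kcal/mol under the calculated value.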